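Two hydroxyl groups on neighbouring carbons, with an aldehyde group next to one of them, stand at the reacting atoms of this reaction: `C[C@@H:5]([OH:1])[C@H:4](O)[CH:8]=O>>C/[CH:5]=[CH:4]\O.O=[CH:8][OH:1]`.

In this step a carbon-oxygen bond forms, a carbon-carbon bond breaks, a carbon-oxygen bond breaks and a carbon-carbon single bond becomes a double bond; the steps of its class, steps that start from one molecule, taken from two public data sets and computed anew, all share this pattern of bonds between the same elements.

The sorting looks at the changing bonds and at which of them share an atom, at nothing beyond in the molecule; the members hold up to 10 non-hydrogen atoms.

What is the reactant? It is a single molecule, a chain of four carbons with a methyl group at one end, an aldehyde group at the other and two stereocentres between them.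

What does each reacting atom bear? C5 holds the methyl group, a hydrogen and the hydroxyl oxygen O1. C4 holds the second hydroxyl group and a hydrogen, and it is bonded to C5 and to the aldehyde carbon C8. C8 holds a hydrogen and the carbonyl oxygen.

Which bonds change? C5-O1 breaks and the new bond C8-O1 forms. C4-C8 breaks in the same step, and C4-C5 rises to a double bond. At the saddle point, C4, C5, O1 and C8 make up a ring of four atoms.

What is new in the products? One molecule splits into two. The enol `C/[CH:5]=[CH:4]\O` has its new double bond between C4 and C5, with the methyl group and the hydroxyl group drawn on the same side. In formic acid `O=[CH:8][OH:1]`, O1 is now a hydroxyl group on C8.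

Geometries from B3LYP-D3(BJ)/def2-SVP; on them electronic energies in the gas phase, barriers from the minimum at the reactant end of the path.

-0.3 kcal/mol: by so much this step's barrier moves from B3LYP/def2-SVP, 53.9 kcal/mol, to B3LYP-D3(BJ)/def2-SVP, 53.6 kcal/mol.

In its class, 343 steps computed alike, the same change comes to -0.1 kcal/mol in the median and to between -0.8 kcal/mol and +0.4 kcal/mol in eight of ten: this step lies inside that span.

In the median the class hardly moves, by -0.1 kcal/mol: what matters is the allowance; what carries over to a next step computed alike is the barrier at B3LYP/def2-SVP plus the class's median, with an allowance of 0.7 kcal/mol, as an estimate of the barrier at B3LYP-D3(BJ)/def2-SVP: the sum lay that near in eight of ten or more of the steps counted.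

With nothing added this step's barriers at B3LYP/def2-SVP and at B3LYP-D3(BJ)/def2-SVP lie 0.3 kcal/mol apart; adding the median gives 53.8 kcal/mol and leaves 0.2 kcal/mol: within the allowance.

The 343 steps counted include this step.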